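Look at the board first: `FC(F)(F)[C:8]#[CH:6].C[B:5](Cl)[Cl:4]>>C[B:5](Cl)/[CH:6]=[C:8](/C(F)(F)F)[Cl:4]`. On the left, C6 carries a hydrogen and C8 carries the trifluoromethyl group, and a triple bond joins the two carbons. B5 carries a methyl group and two chlorines, one of which is Cl4. What has to change? Two bonds form, C6-B5 and C8-Cl4, and one breaks, B5-Cl4. On the right, a double bond joins C6 and C8, B5 sits on C6 with its methyl group and its remaining chlorine, and Cl4 sits on C8.

The step drawn here, read from left to right, is a haloboration of an alkyne, boron and the halogen adding to one side over four centres.

So what do you want to know? How high is the barrier of this step, and what kind of energy are you counting it in? What happens to the number at another level of theory? Where does the step end?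

Which number do you quote to begin with? What follows is electronic energy at ωB97M-V/def2-TZVP on geometries from B3LYP-D3(BJ)/def2-SVP in the gas phase wherever nothing else is named, with each barrier counted from the separated molecules. On that footing the step has a barrier of 23.5 kcal/mol at ωB97M-V/def2-TZVP//B3LYP-D3(BJ)/def2-SVP in the gas phase, in electronic energy, above the separated molecules.

Now change the kind of energy, one move at a time. Next to that number stands a barrier of 24.0 kcal/mol at ωB97M-V/def2-TZVP//B3LYP-D3(BJ)/def2-SVP in the gas phase, in electronic energy with zero-point energy, above the separated molecules.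

What is an enthalpy of activation? It is the heat taken up at constant pressure on the way from the starting molecules to the saddle point. For this step the calculation finds a barrier of 23.6 kcal/mol at ωB97M-V/def2-TZVP//B3LYP-D3(BJ)/def2-SVP in the gas phase, in enthalpy, above the separated molecules.

And free energy? Here the step has a barrier of 36.5 kcal/mol at ωB97M-V/def2-TZVP//B3LYP-D3(BJ)/def2-SVP in the gas phase, in free energy (harmonic, 1 atm), above the separated molecules. Treat the low modes after Grimme, and you have a barrier of 37.0 kcal/mol at ωB97M-V/def2-TZVP//B3LYP-D3(BJ)/def2-SVP in the gas phase, in free energy (low modes after Grimme, 1 atm), above the separated molecules.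

Now take the standard state. The harmonic treatment comes to a barrier of 34.6 kcal/mol at ωB97M-V/def2-TZVP//B3LYP-D3(BJ)/def2-SVP in the gas phase, in free energy (harmonic, 1 M), above the separated molecules. The low modes after Grimme come to a barrier of 35.2 kcal/mol at ωB97M-V/def2-TZVP//B3LYP-D3(BJ)/def2-SVP in the gas phase, in free energy (low modes after Grimme, 1 M), above the separated molecules.

What about the level of theory? Return to electronic energy and leave the geometries alone. Keeping the structures of the saddle point and of the minima on both sides as B3LYP-D3(BJ)/def2-SVP gave them, the barrier in electronic energy above the separated molecules in the gas phase is 19.7 kcal/mol at B3LYP-D3(BJ)/def2-SVP, 23.7 kcal/mol at B3LYP-D3(BJ)/def2-TZVP, 16.4 kcal/mol at PBE0-D3(BJ)/def2-SVP, 25.4 kcal/mol at ωB97X-D/6-311+G(d,p) and 23.5 kcal/mol at ωB97M-V/def2-TZVP.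

Compare each with the level that produced the geometry. Keep the functional and change the basis set, and from B3LYP-D3(BJ)/def2-SVP to B3LYP-D3(BJ)/def2-TZVP//B3LYP-D3(BJ)/def2-SVP the barrier, counted from the separated molecules, rises by 4.0 kcal/mol; both barriers are in electronic energy in the gas phase. Change the functional on the same basis set, and from B3LYP-D3(BJ)/def2-SVP to PBE0-D3(BJ)/def2-SVP//B3LYP-D3(BJ)/def2-SVP the barrier, counted from the separated molecules, falls by 3.3 kcal/mol; both barriers are in electronic energy in the gas phase. Change both, and from B3LYP-D3(BJ)/def2-SVP to ωB97X-D/6-311+G(d,p)//B3LYP-D3(BJ)/def2-SVP the barrier, counted from the separated molecules, rises by 5.7 kcal/mol; both barriers are in electronic energy in the gas phase.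

Where does the step lead?

The path has a -17.8 kcal/mol reaction energy at B3LYP-D3(BJ)/def2-SVP in the gas phase, in electronic energy, between the minima at the two ends of the path.

The path also shows a -16.5 kcal/mol reaction energy at ωB97M-V/def2-TZVP//B3LYP-D3(BJ)/def2-SVP in the gas phase, in electronic energy, between the minima at the two ends of the path.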